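Start with what sits on the reacting atoms. The azide `Fc1cccc([N:2]=[N+:6]=[N-:8])c1` is a chain of three nitrogens: N2 carries the aryl ring, N6 stands in the middle with the formal plus charge, and N8 is the bare end with the formal minus charge. The aryl ring has one fluorine, meta to N2. The alkyne `C[C:5]#[C:3]C(F)(F)F` has two different ends on its triple bond, C3-C5: C5 carries a methyl group and C3 carries a trifluoromethyl group. Neither partner is symmetric, so there are two ways to pair the ends.

Path 2 pairs N2 with C3 and N8 with C5: `Fc1cccc([N:2]=[N+:6]=[N-:8])c1.C[C:5]#[C:3]C(F)(F)F>>C[c:5]1[n:8][n:6][n:2](-c2cccc(F)c2)[c:3]1C(F)(F)F`. Path 1 pairs N2 with C5 and N8 with C3: `Fc1cccc([N:2]=[N+:6]=[N-:8])c1.C[C:5]#[C:3]C(F)(F)F>>C[c:5]1[n:2](-c2cccc(F)c2)[n:6][n:8][c:3]1C(F)(F)F`. Each path forms two new bonds. Each product is a five-membered ring of three nitrogens and two carbons. In the product of path 2, `Cc1nnn(-c2cccc(F)c2)c1C(F)(F)F`, the nitrogen with the aryl ring is bonded to the carbon with the trifluoromethyl group. In the product of path 1, `Cc1c(C(F)(F)F)nnn1-c1cccc(F)c1`, that nitrogen is bonded to the carbon with the methyl group. The whole question is which end meets which.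

Now the blind forecast, made from the structures alone. The forecaster mistook N8 for the nucleophilic end, which in an azide is the substituted nitrogen, N2. It reasoned that the trifluoromethyl group would pull density toward C3 and leave C5 as the electrophilic site. On that mistaken view of the azide, the forecaster expected that pairing N8 with C5 would give the best orbital match, and that N2 would then meet C3. On the same view, path 1 should mismatch that polarization and weaken the orbital interaction. Path 1 would keep the trifluoromethyl group away from the aryl ring, and the forecaster thought that an advantage for it. The forecaster judged that the aryl ring could twist out of the way. The forecaster reasoned that the electronic match should decide. The forecaster expected that path 2 would have the lower barrier.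

For all energies from here on, unless the sentence names something else, read every energy as electronic energy at ωB97M-V/def2-TZVP on geometries from B3LYP-D3(BJ)/def2-SVP in the gas phase and every barrier as measured from the separated molecules. The blind forecast that path 2 would have the lower barrier does not hold: the barrier in electronic energy above the separated molecules at ωB97M-V/def2-TZVP//B3LYP-D3(BJ)/def2-SVP in the gas phase on path 2, 18.8 kcal/mol, and that on path 1, 18.7 kcal/mol, are about the same.

Next, the transition states themselves. By bond order is meant the Wiberg bond order in the IAO basis, by charge the IAO charge, at B3LYP-D3(BJ)/def2-SVP. Take path 2, with its new bonds N2-C3 and N8-C5. In the optimised structure, N2-C3 stands at 22% of its change in bond order at the transition state of path 2, and N8-C5 stands at 23% of its change in bond order. Comparing the pair, at the transition state of path 2, N8-C5 and N2-C3 are about equally far along. Now path 1, with N2-C5 and N8-C3 as its new bonds. Here N2-C5 stands at 20% of its change in bond order at the transition state of path 1, and N8-C3 stands at 24% of its change in bond order. For this pair, at the transition state of path 1, N8-C3 and N2-C5 are about equally far along. As for the position on the reaction coordinate, the transition state is early in both paths.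

Back to the barriers, side by side. In the calculation, the barrier in electronic energy above the separated molecules at ωB97M-V/def2-TZVP//B3LYP-D3(BJ)/def2-SVP in the gas phase of path 1 and that of path 2 lie 0.1 kcal/mol apart, which counts as about the same. Path 1 and path 2 lie too close to name a winner.

What do the charges look like, path by path? The azide ends on path 2 show a charge of -0.17 e on N2 at the transition state of path 2 and a charge of -0.15 e on N8. The alkyne carbons on that path show a charge of -0.11 e on C3 and a charge of 0.02 e on C5. On path 1, the azide ends show a charge of -0.19 e on N2 at the transition state of path 1 and a charge of -0.12 e on N8. The alkyne carbons on that path show a charge of 0.05 e on C5 and a charge of -0.14 e on C3. For the bare end of the azide, the charge on N8 at the transition state of path 2, -0.15 e, is more negative than that at the transition state of path 1, -0.12 e.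

Now the two products. Computed from the relaxed molecules, the reaction energy in electronic energy between the separate, relaxed molecules of the two sides at ωB97M-V/def2-TZVP//B3LYP-D3(BJ)/def2-SVP in the gas phase on path 1, -72.6 kcal/mol, is lower than that on path 2, -69.9 kcal/mol.

One more pair of barriers goes in these notes: the barrier in electronic energy above the separated molecules at B3LYP-D3(BJ)/def2-SVP in the gas phase on path 2, 12.5 kcal/mol, and that on path 1, 13.4 kcal/mol, are about the same.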